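`COC(=O)[CH:8]=[N+:2]=[N-:6].CC[CH:5]=[S:1]`

The ring in which the bonds change has five atoms, C8, N2, N6, C5 and S1, and the reaction as drawn shows where they start and where they end up: `COC(=O)[CH:8]=[N+:2]=[N-:6].CC[CH:5]=[S:1]>>CC[C@@H:5]1[N:6]=[N:2][C@H:8](C(=O)OC)[S:1]1`. As drawn, from left to right, this step is a 1,3-dipolar cycloaddition of a diazo compound to a thiocarbonyl group. Partner A is `COC(=O)[CH:8]=[N+:2]=[N-:6]`, which bears N2, N6 and C8, and partner B is `CC[CH:5]=[S:1]`, which bears S1 and C5.

Read the two sides against each other. Two new bonds form, C8-S1 and N6-C5. C8-N2 drops to a single bond, and S1-C5 drops to a single bond. N2 stays bonded to both C8 and N6, and S1 stays bonded to C5, so the chain of partner A and the pair of partner B meet end to end. C8 carries the ester group and a hydrogen; C5 carries an ethyl group and a hydrogen.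

Several things stay open. Do the two new bonds grow at one pace, or does one of them get there sooner? How far along is the transition state? Which partner hands electrons to the other? What does it cost to bend each one into shape? And how high is the climb?

Charges are IAO charges and bond orders are Wiberg bond orders in the IAO basis, at B3LYP-D3(BJ)/def2-SVP. Start with the distances. The saddle point, with a single imaginary frequency of 364i cm-1, has 2.45 Å for C8-S1 and 2.15 Å for N6-C5 at the transition state. In the product, the ring has C8-S1 at 1.85 Å at the product end of the path and N6-C5 at 1.47 Å. For the pace of the two bonds, the bond order of C8-S1 at the transition state, 0.34, and that of N6-C5, 0.36, are about the same. On average the two forming bonds stand at 36% of their change in bond order at the transition state. At the transition state, N6-C5 and C8-S1 are about equally far along, and along the path C8-S1 and N6-C5 change together. The path has a single stage, and the transition state is early. Bonds already present in the partners carry a bond order of 1.28 for C8-N2 at the transition state, a bond order of 1.52 for S1-C5 and a bond order of 2.28 for N2-N6.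

Now the electrons. Partner A has given up 0.11 e of charge at the transition state, and partner B has taken up 0.11 e of charge at the transition state. In partner A, C8 carries a charge of -0.28 e on C8 at the reactant end of the path and then a charge of -0.16 e on C8 at the transition state.

Next comes the cost of the shape change, and here the energies begin: barriers are counted from the complex of the two partners; unless something else is named they are given in electronic energy, in the gas phase, at ωB97X-D/def2-SVP//B3LYP-D3(BJ)/def2-SVP. The electronic distortion energy of partner A at B3LYP-D3(BJ)/def2-SVP in the gas phase, 18.2 kcal/mol, is larger than that of partner B, 5.3 kcal/mol. Between the two bent partners the calculation finds an electronic interaction energy of -20.5 kcal/mol between the two distorted partners at the transition state at B3LYP-D3(BJ)/def2-SVP in the gas phase.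

How high is the step? From the optimised structures comes a 13.7 kcal/mol barrier in electronic energy above the complex of the two partners at ωB97X-D/def2-SVP//B3LYP-D3(BJ)/def2-SVP in the gas phase. The step closes with a -22.7 kcal/mol reaction energy in electronic energy between the minima at the two ends of the path at ωB97X-D/def2-SVP//B3LYP-D3(BJ)/def2-SVP in the gas phase.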